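Two new bonds have to be made in `O=[C:6]=[C:5](F)F.FC(F)(F)[C:2]#[C:7]Cl>>O=[C:6]1[C:5](F)(F)[C:7](Cl)=[C:2]1C(F)(F)F`: C5-C7 and C6-C2. Nothing breaks as drawn. C5-C6 drops to a single bond, and C2-C7 is drawn triple in the alkyne and double in the product. C6 keeps its oxygen, C5 its two fluorines, C7 its chlorine and C2 its trifluoromethyl group. The product carries a four-membered ring.

The step drawn here, read from left to right, is a [2+2] cycloaddition of a ketene with an alkyne to a cyclobutenone.

How high is the barrier of this step? One saddle point can be quoted as several numbers, all of them correct. Which kind of energy is meant, and from which starting point is the climb counted?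

Take the plain convention as the reference: the level is ωB97M-V/def2-TZVP//B3LYP-D3(BJ)/def2-SVP in the gas phase, the energies are given in electronic energy and a barrier is counted from the separated molecules, unless something else is named. In that count the saddle point stands at a 12.2 kcal/mol barrier above the separated molecules, in electronic energy at ωB97M-V/def2-TZVP//B3LYP-D3(BJ)/def2-SVP in the gas phase.

What do the vibrations do to this figure? The zero-point term brings a 12.4 kcal/mol barrier above the separated molecules, in electronic energy with zero-point energy at ωB97M-V/def2-TZVP//B3LYP-D3(BJ)/def2-SVP in the gas phase. With enthalpy the calculation has a 12.2 kcal/mol barrier above the separated molecules, in enthalpy at ωB97M-V/def2-TZVP//B3LYP-D3(BJ)/def2-SVP in the gas phase.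

What happens once the count moves to free energy? This is the quantity whose difference between the saddle point and its starting state, at a stated temperature and standard state, enters a rate expression as the barrier. The harmonic treatment comes to a 22.8 kcal/mol barrier above the separated molecules, in free energy (harmonic, 1 atm) at ωB97M-V/def2-TZVP//B3LYP-D3(BJ)/def2-SVP in the gas phase. Treating the low modes separately gives a 24.5 kcal/mol barrier above the separated molecules, in free energy (low modes after Grimme, 1 atm) at ωB97M-V/def2-TZVP//B3LYP-D3(BJ)/def2-SVP in the gas phase.

Does the standard state matter as well? Changing it gives a 22.6 kcal/mol barrier above the separated molecules, in free energy (low modes after Grimme, 1 M) at ωB97M-V/def2-TZVP//B3LYP-D3(BJ)/def2-SVP in the gas phase. For the harmonic treatment the same change gives a 20.9 kcal/mol barrier above the separated molecules, in free energy (harmonic, 1 M) at ωB97M-V/def2-TZVP//B3LYP-D3(BJ)/def2-SVP in the gas phase.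

The separated molecules are one possible zero, and the complex that the two partners form is another. How far apart do these two zeros lie? Counted from the complex of the two partners the barrier in electronic energy at B3LYP-D3(BJ)/def2-SVP in the gas phase is 4.3 kcal/mol higher than counted from the separated molecules. Keep basis-set superposition in mind: with a double-zeta basis, partners that sit close use each other's basis functions, so the complex and the saddle point both come out a few kcal/mol too low relative to the separated molecules.

How high is the saddle point above the complex in the reference convention? The calculation finds a 14.9 kcal/mol barrier above the complex of the two partners, in electronic energy at ωB97M-V/def2-TZVP//B3LYP-D3(BJ)/def2-SVP in the gas phase. For free energy with the low modes treated separately, the same zero brings a 16.3 kcal/mol barrier above the complex of the two partners, in free energy (low modes after Grimme, 1 M) at ωB97M-V/def2-TZVP//B3LYP-D3(BJ)/def2-SVP in the gas phase.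

Where does the step lead?

The step has a -75.5 kcal/mol reaction energy between the minima at the two ends of the path, in electronic energy at ωB97M-V/def2-TZVP//B3LYP-D3(BJ)/def2-SVP in the gas phase. The same path has a -73.4 kcal/mol reaction energy between the minima at the two ends of the path, in electronic energy at B3LYP-D3(BJ)/def2-SVP in the gas phase.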